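`O=C[C:4]1=[C:5](Cl)[CH2:9][O:8][C:2](=O)[CH2:1]1>>O=C[C:4]([C:5](Cl)=[CH2:9])=[CH2:1].O=[C:2]=[O:8]`

`COC(=O)c1ccc([C:4]2=[C:5](Cl)[CH2:9][O:8][C:2](=O)[CH2:1]2)cc1>>COC(=O)c1ccc([C:4]([C:5](Cl)=[CH2:9])=[CH2:1])cc1.O=[C:2]=[O:8]`

Read from left to right, both reactions drawn here are of one class: each is a retro-hetero-Diels-Alder loss of carbon dioxide from a 3,6-dihydro-2-pyranone to a diene.

The single change between the two structures is the group on C4: a formyl group in the formyl member, a 4-(methoxycarbonyl)phenyl group in the 4-(methoxycarbonyl)phenyl member. In the formyl member, the aldehyde carbon is bonded directly to C4. In the 4-(methoxycarbonyl)phenyl member, a benzene ring is bonded to C4 and carries the ester group at the ring position opposite that link. Each reactant holds a six-membered ring of five carbons and one oxygen. Going round it, the atoms are the methylene carbon C1, the carbonyl carbon C2, the ring oxygen O8, the methylene carbon C9, the chlorine-bearing carbon C5 and C4, which closes back to C1. C4 and C5 share the ring double bond, and C2 carries a carbonyl oxygen outside the ring. In both members C1-C2 and C9-O8 break, which opens the ring and splits each reactant into two molecules. C1-C4, C5-C9 and O8-C2 each rise to a double bond, and C4-C5 drops to a single bond. The varied group keeps its bond to C4, and C4 is bonded to C1, an end of the breaking bond C1-C2, so the group stands next to a reacting atom. The products are carbon dioxide, built from C2, O8 and the carbonyl oxygen, and a diene. Its four-carbon chain runs C1, C4, C5, C9, with methylene ends at C1 and C9, the chlorine on C5 and the varied group on C4.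

Every barrier below is an electronic energy in the gas phase; one set of geometries, from B3LYP-D3(BJ)/def2-SVP, serves both levels; no lower barrier is named where the two lie within 1.0 kcal/mol; both members' barriers are counted from the reactant at its lowest located minimum.

The formyl member's barrier stands at 54.8 kcal/mol and the 4-(methoxycarbonyl)phenyl member's at 47.6 kcal/mol at M06-2X/def2-TZVP, a gap of 7.2 kcal/mol with the 4-(methoxycarbonyl)phenyl member as the lower.

At ωB97M-V/def2-TZVP, the formyl member has a barrier of 53.1 kcal/mol and the 4-(methoxycarbonyl)phenyl member one of 45.8 kcal/mol; the gap is 7.3 kcal/mol, and the lower barrier is the 4-(methoxycarbonyl)phenyl member's.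

The formyl member's barrier moves by -1.7 kcal/mol from M06-2X/def2-TZVP to ωB97M-V/def2-TZVP, the 4-(methoxycarbonyl)phenyl member's by -1.8 kcal/mol; the gap, the 4-(methoxycarbonyl)phenyl member's barrier less the formyl member's, goes from -7.2 kcal/mol to -7.3 kcal/mol: a move of 0.1 kcal/mol.

For the 387 pairs counted in this class, which 306 reactions make up, a single barrier moves by a median of 1.5 kcal/mol, the gap of a pair by a median of 0.2 kcal/mol, signs left aside; eight of ten gaps keep within 0.4 kcal/mol; counted over the 255 pairs whose gap is called at M06-2X/def2-TZVP: the same order at ωB97M-V/def2-TZVP in 243, the other order in none, too close to call in 12; the count holds this pair too.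

Where a further pair of the class comes in, take the gap at M06-2X/def2-TZVP as the estimate of the gap at ωB97M-V/def2-TZVP, usually to within 0.4 kcal/mol; against a gap's 0.2 kcal/mol, a barrier's own median move is 1.5 kcal/mol: twice as much or more; the 0.4 kcal/mol comes from the spread of the gaps' moves and holds nothing of the error of either level.

This pair's gap moves by 0.1 kcal/mol, within the 0.4 kcal/mol that eight of ten keep; the 4-(methoxycarbonyl)phenyl member has the lower barrier at M06-2X/def2-TZVP and at ωB97M-V/def2-TZVP alike: the order holds.

How often such an estimate holds was counted on some computed cases of the class; for further cases it may hold less often.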